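The first structure, `CC1(C)C(=O)[C@@]1(C)N`, is a three-membered ring built of carbon atoms alone. With labels it is written `C[C:9]1([CH3:1])[C:7](=O)[C@:5]1([NH2:2])[CH3:8]`. The ring atoms are C9, C7 and C5. C7 is the carbonyl carbon and carries its doubly bonded oxygen outside the ring. C9 carries two methyl groups, one of them labelled C1. C5 is drawn as a stereocentre and carries the amino nitrogen N2 and the methyl carbon C8. Nothing in the drawing bears a formal charge.

Labels run through the whole chain; which of several like atoms carries a label into the next step is our convention and no finding. From the first structure to the last, by the labels: C1-C7 and C8-C9 are there at the end and were not at the start; C1-C9, C7-C5 and C8-C5 were there at the start and are not at the end. Which of these changes belongs to which step, what molecule stands between the two steps, and how high is each barrier?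

In step 1 C1-C7 forms and C1-C9 and C7-C5 break. A methyl group changes its neighbour: in the reactant C1 is bonded to C9, in the product to C7. C7-C5 breaks, and the ring is thereby opened. C9-C5, one of the ring bonds that are kept, rises to a double bond. The product is `CC(=O)/C(C)=C(\C)N`, with labels `C/[C:9]([C:7](=O)[CH3:1])=[C:5](\[NH2:2])[CH3:8]`, an open chain. C7 now carries the methyl carbon C1 beside its oxygen, which gives an acetyl group on C9. C9 keeps one unlabelled methyl group. N2 and C8 stay on C5, and the oxygen stays doubly bonded to C7. The drawing has no stereocentre; its double bond is drawn with one defined arrangement of the groups on it.

Between these two pictures stands the saddle point, where the reacting atoms C1, C9, C5 and C7 form a ring of four atoms. How far has each bond changed there? A word on the measure used next: bond orders are Wiberg bond orders in the IAO basis and charges are IAO charges, at B3LYP-D3(BJ)/def2-SVP on the data set's geometries. The optimised geometry has C1-C9 at 2.19 Å and C7-C5 at 1.60 Å and C1-C7 at 1.75 Å at the saddle point of step 1. For the two breaking bonds the calculation finds a C1-C9 bond order of 0.30 and a C7-C5 bond order of 0.75. The new bond shows a C1-C7 bond order of 0.60, and beside it stands a C9-C5 bond order of 0.98.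

How high does this saddle point lie? A barrier counts from the molecule before its step, optimised on its own; all energies are electronic energies, without zero-point or thermal corrections, at B3LYP-D3/TZVP in the gas phase. The RGD1 data set reports no path followed from any of these saddle points at a DFT level: it tied each to its reaction by a trained classifier; the energies, at B3LYP-D3/TZVP, are the set's; the bond orders and charges, at B3LYP-D3(BJ)/def2-SVP on its geometries, are ours. The data set lists step 1 in the opposite direction: there the side told here as the reactant is listed as the product, and the barrier told here is counted from the data set's own energies of the saddle point and of that side. The computed result is a barrier of 69.9 kcal/mol for step 1. Beside it stands a reaction energy of -36.9 kcal/mol for step 1. The way back has a reverse barrier of 106.9 kcal/mol for step 1.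

The second step has `[CH3:1][C:7](=O)/[C:9](C)=[C:5](\[CH3:8])[NH2:2]` as its reactant. In step 2 C8-C9 forms and C8-C5 breaks. Here too a methyl group changes its neighbour: in the reactant C8 is bonded to C5, in the product to C9. C9-C5 drops to a single bond, and C5-N2 rises to a double bond. The product is `CC(=O)C(C)(C)[C-]=[NH2+]`, with labels `C[C:9]([C:7](=O)[CH3:1])([C-:5]=[NH2+:2])[CH3:8]`. C9 is bonded to four carbon atoms: C7 of the acetyl group, C5, C8 and the unlabelled methyl carbon. C5 has two neighbours, C9 and N2, and carries no hydrogen. It is drawn with a formal negative charge, and N2 with a formal positive one, while the molecule as a whole is neutral. N2 carries two hydrogens on both sides of this step. The acetyl group, made of C7, its oxygen and C1, is drawn alike on both sides, and the molecule is an open chain on both.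

At the saddle point three of the four reacting atoms, C8, C9 and C5, form a ring, and the bond from C5 to N2 lies outside it. How is the methyl carbon placed between its two partners? The geometry has C8-C9 at 2.02 Å and C8-C5 at 1.92 Å at the saddle point of step 2. The methyl carbon shows a C8-C9 bond order of 0.44 and a C8-C5 bond order of 0.51. The two bonds that only change their order come out with a C5-N2 bond order of 1.32 and a C9-C5 bond order of 1.34. In energy this saddle point means a barrier of 78.7 kcal/mol for step 2. The step comes with a reaction energy of 42.1 kcal/mol for step 2. For the way back the calculation has a reverse barrier of 36.6 kcal/mol for step 2.

With the third structure reached, the energies of this road can be set on one scale. Each step is an entry of its own in the data set; we have joined them: one entry's product is the next entry's reactant, and its energies in the two entries agree within 0.05 kcal/mol. Whether a molecule would take this road, the numbers do not say. On the height of the second saddle point: the product of step 1 lies 36.9 kcal/mol below the starting molecule; step 2's barrier is 78.7 kcal/mol; so its saddle point lies 41.8 kcal/mol above the starting molecule. On the top of the profile: the highest point of this chain is the saddle point of step 1, 69.9 kcal/mol above the starting molecule. This chain ends 5.2 kcal/mol above the starting molecule. Step 2 has the largest barrier, 78.7 kcal/mol, which is also the largest rise to any later saddle point: judged by electronic energy, it is the slowest step of this chain. The slowest step of this chain is not its highest point: step 2 has the largest barrier, and the highest point is the saddle point of step 1.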